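What does the transition state of the step `C1CC1[N+:3](=[CH2:6])[O-:1].C/[CH:9]=[CH:5]/[N+](=O)[O-]>>C[C@H:9]1[O:1][N:3](C2CC2)[CH2:6][C@@H:5]1[N+](=O)[O-]` look like, and how high does it lie? The forecaster could see the structures, the bonds that change, the level and the medium, and it could see no number of the calculation.

As drawn, from left to right, this step is a 1,3-dipolar cycloaddition of a nitrone to an alkene.

Partner A is `[CH2:6]=[N+:3]([O-:1])C1CC1`, which bears O1, N3 and C6, and partner B is `C/[CH:9]=[CH:5]/[N+](=O)[O-]`, which bears C5 and C9.

In partner A, N3 is joined to O1, to C6 and to the cyclopropyl ring. N3 bears the formal positive charge, and O1 bears the formal negative one. In partner B, C5 and C9 are joined by a trans double bond, with the nitro group on C5 and the methyl group on C9. The bonds C6-C5 and O1-C9 form, and C6-N3 and C5-C9 drop to single bonds. The product is a ring of five atoms, in the sequence O1, N3, C6, C5, C9, and it keeps the cyclopropyl ring on N3, the nitro group on C5 and the methyl group on C9. The path under study is the endo one, with nitro as the reference group.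

The forecaster judged partner A to be a small, electron-rich dipole, and it expected the nitro group to make C9 the electrophilic end of partner B. It reasoned that the negative oxygen O1 would reach toward C9 while C6 approached C5. It expected strong polarization to leave the two forming bonds unequal, with O1-C9 the shorter of them. It thought that the methyl group on C9 would blunt that end a little and keep the bond there from being extremely short. The forecaster judged the height of the barrier from the strength of the donor-acceptor match. It expected the thermal corrections in an enthalpy to bring the electronic barrier down slightly. It concluded that one long bond and one moderately formed bond would make the transition state early.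

The geometry comes first. The path runs in one stage, and its saddle point carries a single imaginary frequency of 384i cm-1. Of the stretching of the two forming bonds in the imaginary mode, C6-C5 makes up 64%. At the saddle point the calculation finds C6-C5 measuring 2.16 Å at the transition state. The forecast of 2.40 Å for C6-C5 came out 0.24 Å too long. On the oxygen side the optimised structure has O1-C9 measuring 1.95 Å. The forecast of 2.10 Å for O1-C9 came out 0.15 Å too long, which counts as a hit. The finished ring has C6-C5 measuring 1.53 Å at the product end of the path and O1-C9 measuring 1.45 Å.

The electronic structure of the saddle point is the next subject. By bond order is meant the Wiberg bond order in the IAO basis, by charge the IAO charge, at B3LYP-D3(BJ)/def2-SVP. The two forming bonds appear as C6-C5 with a bond order of 0.38 at the transition state and O1-C9 with a bond order of 0.44. The bonds of the two partners appear as C6-N3 with a bond order of 1.39, C5-C9 with a bond order of 1.36 and N3-O1 with a bond order of 1.18. C6-C5 has made 38% of its change in bond order, and O1-C9 has made 46% of its change in bond order. The two forming bonds have made 42% of their change in bond order on average. On the position of the transition state along the path, the blind forecast that the transition state would be early does not hold: the transition state is central.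

The frontier orbitals of the separate partners come next. Partner A has the HOMO of partner A at -6.1 eV at B3LYP-D3(BJ)/def2-SVP and the LUMO of partner A at -0.7 eV at B3LYP-D3(BJ)/def2-SVP. Partner B has the HOMO of partner B at -8.0 eV at B3LYP-D3(BJ)/def2-SVP and the LUMO of partner B at -2.4 eV at B3LYP-D3(BJ)/def2-SVP. The gap from the HOMO of partner B to the LUMO of partner A at B3LYP-D3(BJ)/def2-SVP, 7.2 eV, is larger than the gap from the HOMO of partner A to the LUMO of partner B at B3LYP-D3(BJ)/def2-SVP, 3.7 eV. Charge has moved between the two molecules at the saddle point: partner A has given up 0.09 e of charge at the transition state, and partner B has taken up 0.09 e of charge at the transition state.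

The energies remain. The setting, unless another is named: enthalpy, ωB97M-V/def2-TZVP//B3LYP-D3(BJ)/def2-SVP, the gas phase, with a barrier measured from the separated molecules. Each partner has to change its shape to reach the saddle point, and the electronic distortion energy of partner A at B3LYP-D3(BJ)/def2-SVP in the gas phase, 14.2 kcal/mol, is larger than that of partner B, 12.4 kcal/mol. Against this stands an electronic interaction energy of -25.5 kcal/mol between the two distorted partners at the transition state at B3LYP-D3(BJ)/def2-SVP in the gas phase. The whole step comes with a -33.4 kcal/mol reaction energy at ωB97M-V/def2-TZVP//B3LYP-D3(BJ)/def2-SVP in the gas phase, in enthalpy, between the separate, relaxed molecules of the two sides. For the climb itself, the calculation arrives at a 6.9 kcal/mol barrier at ωB97M-V/def2-TZVP//B3LYP-D3(BJ)/def2-SVP in the gas phase, in enthalpy, above the separated molecules. The blind forecast of 11.0 kcal/mol for the barrier in enthalpy above the separated molecules at ωB97M-V/def2-TZVP//B3LYP-D3(BJ)/def2-SVP in the gas phase came out 4.1 kcal/mol too high.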